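The first reactant, `[H]/N=[C:9](\N)[CH:3]=O`, joins two functional carbons directly. C9 carries an imine nitrogen and an amino group, and its neighbour C3 is the carbon of a formyl group. The second reactant, `[CH2:7]=[CH:5]C`, is an alkene whose internal carbon C5 bears a methyl group and whose terminal carbon C7 is a methylene end. In the product, `[H]/N=[C:9](\N)[C@@H:5](C)[CH2:7][CH:3]=O`, the two alkene carbons stand between C9 and C3. Reading the labelled equation `[H]/N=[C:9](\N)[CH:3]=O.C[CH:5]=[CH2:7]>>[H]/N=[C:9](\N)[C@@H:5](C)[CH2:7][CH:3]=O`, two bonds form and one breaks: C5-C9 forms, C7-C3 forms, and C9-C3 breaks. The alkene bond C5-C7 drops to a single bond. The reacting atoms C3, C9, C5 and C7 form a ring of four atoms at the transition state.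

What would one expect from these structures alone? The forecaster reasoned that a four-centre exchange of this kind offers no easy route, so the barrier should exceed that of an ordinary cycloaddition. The forecaster judged C3 to be the most electrophilic site, since its carbonyl oxygen was thought to pull electron density away. It reasoned that the alkene would attack through C7, because the developing positive charge would then rest on the methyl-bearing C5. C7-C3 was therefore expected to change before C5-C9. The forecaster pictured the shift of C9 onto C5, with the cleavage of C9-C3, as a second and distinguishable stage within a single transition state. The forecaster argued that cutting the carbon-carbon single bond should be the hard part, so the transition state would sit late on the path.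

The calculated path can now be followed from the reactant end. A note on conventions comes beforehand: what follows is electronic energy at B3LYP-D3(BJ)/def2-SVP in the gas phase wherever nothing else is named, with each barrier counted from the complex of the two partners, and the bond orders are of Wiberg's kind, in the IAO basis. At the start of the stretch the thing to look at is how the two alkene carbons stand relative to C3 and C9: at 1% of the stretch of the path in which the bonds change the electronic energy at B3LYP-D3(BJ)/def2-SVP in the gas phase is 17.3 kcal/mol above the complex of the two partners, with C5-C9 at 2.64 Å (bond order 0.01), C7-C3 at 2.26 Å (0.13), C9-C3 at 1.53 Å (0.93).

The next place to inspect is the middle of the stretch, where all three distances of the four-membered ring deserve attention. There, at 50% of that stretch the energy is 56.9 kcal/mol, with C5-C9 at 2.27 Å (bond order 0.25), C7-C3 at 1.62 Å (0.78), C9-C3 at 1.85 Å (0.54). As to the top of the profile, the transition state lies at 49% of the stretch of the path in which the bonds change. On its character, the blind forecast that the transition state would be late does not hold: judged by how far the bond changes have come, the transition state is central.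

How do the individual bonds share out the stretch? C7-C3 is half changed at 35% of the stretch of the path in which the bonds change, and C5-C9 is half changed at 63% of that stretch. C9-C3 is half changed at 53% of that stretch. Now the sequence of the two new bonds. The blind forecast that C7-C3 would change before C5-C9 along the path holds: along the path C7-C3 changes before C5-C9. The forecast that the path would run in two stages does not hold: the path has a single stage.

There remains the height of the climb. The path's own level yields a barrier in electronic energy above the complex of the two partners at B3LYP-D3(BJ)/def2-SVP in the gas phase that comes to 57.0 kcal/mol. A single-point refinement on the same geometry affords a barrier in electronic energy above the complex of the two partners at ωB97M-V/def2-TZVP//B3LYP-D3(BJ)/def2-SVP in the gas phase that comes to 58.7 kcal/mol. The blind forecast of 46.0 kcal/mol for the barrier in electronic energy above the complex of the two partners at B3LYP-D3(BJ)/def2-SVP in the gas phase came out 11.0 kcal/mol too low.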